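`N#Cc1ccc(-c2ccc[c:6]([N:5]=[N+:8]=[N-:7])[n:3]2)cc1>>N#Cc1ccc(-c2ccc[c:6]3[n:5][n:8][n:7][n:3]23)cc1`

`c1cc(-c2ccoc2)[n:3][c:6]([N:5]=[N+:8]=[N-:7])c1>>c1cc(-c2ccoc2)[n:3]2[n:7][n:8][n:5][c:6]2c1`

The two reactions drawn here belong to one class: read from left to right, each is an azide-tetrazole ring closure.

What stays the same in the 4-cyanophenyl member and the 3-furyl member: a pyridine ring with ring nitrogen N3 and, on its neighbour C6, an azide chain running N5, N8, N7. N5 is bound to C6, N8 carries the formal plus charge, and N7 is the terminal nitrogen with the formal minus charge. The labels mark the same atoms in both reactions.

One bond forms in each reaction: N3-N7, between the ring nitrogen and the terminal azide nitrogen. No bond is marked as breaking, and nothing leaves the molecule. C6-N5 gains double-bond character.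

The changed group sits on the other ring carbon bonded to N3. That carbon carries no label, and the group stands next to N3, an atom that gains a bond. In the 4-cyanophenyl member the group is a phenyl ring with a cyano group on the carbon opposite the link between the rings. In the 3-furyl member it is a furan ring, joined through a carbon one atom removed from the furan oxygen.

In the products, C6, N5, N8, N7 and N3 make up a new five-membered tetrazole ring of four nitrogens and one carbon. It is fused to the six-membered ring, and the two rings share N3 and C6.

Gaps of 1.0 kcal/mol or less are left uncalled; both levels use one set of geometries, optimised at B3LYP-D3(BJ)/def2-SVP; either member's barrier starts from the reactant at its lowest located minimum; the kind of energy and the medium stay the same throughout: electronic energy, in the gas phase. At B3LYP/def2-SVP the barrier is 22.4 kcal/mol for the 4-cyanophenyl member and 20.7 kcal/mol for the 3-furyl member; the 3-furyl member's is the lower by 1.7 kcal/mol. The barriers at B3LYP-D3(BJ)/def2-SVP are 21.3 kcal/mol for the 4-cyanophenyl member and 19.6 kcal/mol for the 3-furyl member; the gap is 1.7 kcal/mol, and the lower barrier is the 3-furyl member's. The change from B3LYP/def2-SVP to B3LYP-D3(BJ)/def2-SVP moves the 4-cyanophenyl member's barrier by -1.1 kcal/mol and the 3-furyl member's by -1.1 kcal/mol: taken as the 3-furyl member's barrier less the 4-cyanophenyl member's, the gap is -1.7 kcal/mol before the change and after, the same to the tenth. Across 442 counted pairs of 386 reactions in this class, the same change of level moves a barrier by 0.6 kcal/mol in the median and a pair's gap by 0.1 kcal/mol, sizes without sign; eight of ten gaps move by 0.1 kcal/mol or less; the order that is called at B3LYP/def2-SVP, in 89 pairs, stands at B3LYP-D3(BJ)/def2-SVP in 82, is turned round in none and is too close to call in 7; this pair is among those counted. As for a further pair of this class, take the gap at B3LYP/def2-SVP as the estimate of the gap at B3LYP-D3(BJ)/def2-SVP, usually to within 0.1 kcal/mol; the barriers themselves move at least twice as far: 0.6 kcal/mol in the median against 0.1 kcal/mol; these numbers are on the change of level alone, not on how true either level is. With 0.0 kcal/mol, the move of this pair's gap lies within the allowance of 0.1 kcal/mol; the pair's order holds: the 3-furyl member has the lower barrier at B3LYP/def2-SVP and at B3LYP-D3(BJ)/def2-SVP.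

How often such an estimate holds was counted on some computed cases of the class; for further cases it may hold less often.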